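In `[BH3-:7][NH3+:4].C/[N:6]=[CH:1]/c1ccccc1Cl>>[BH2:7][NH2:4].C[NH:6][CH2:1]c1ccccc1Cl`, the bonds H4-N6 and H7-C1 have to be made, and the bonds H4-N4 and B7-H7 have to be broken. As drawn, from left to right, this step is a transfer of two hydrogens from an amine borane to an imine. The amine borane `[BH3-:7][NH3+:4]` is a single molecule with a bond between boron and nitrogen, B7-N4, and a formal charge on each of these atoms: negative on B7, positive on N4. B7 carries three hydrogens, among them H7, and N4 carries three hydrogens, among them H4. Of these six hydrogens, the two just named pass to the imine, and the other four stay on their atoms. The imine `C/[N:6]=[CH:1]/c1ccccc1Cl` has its double bond between N6 and C1. N6 carries a methyl group. C1 carries one hydrogen and a benzene ring, a six-membered ring of carbon atoms with a chlorine on the ring carbon next to the one bonded to C1. H4 passes from N4 to N6, nitrogen to nitrogen, and H7 passes from B7 to C1, boron to carbon. C1-N6 drops to a single bond. The new bonds give `C[NH:6][CH2:1]c1ccccc1Cl`, a secondary amine in which N6 bears the former H4, the methyl group and C1, and C1 is a methylene carbon bearing the former H7, its original hydrogen and the ring. In the second product, `[BH2:7][NH2:4]`, B7 and N4 each bear two hydrogens, and neither atom carries a formal charge. B7-N4 is drawn as a single bond on both sides of the arrow. Electronic energies in the gas phase, barriers from the separated molecules; both levels on geometries from B3LYP-D3(BJ)/def2-SVP. This step's barrier is 5.8 kcal/mol at B3LYP-D3(BJ)/def2-SVP and 10.1 kcal/mol at B3LYP-D3(BJ)/def2-TZVP: it moves by +4.3 kcal/mol. Of its class 52 steps are computed alike: for them that move has a median of +4.4 kcal/mol, and eight of ten lie between +4.1 kcal/mol and +5.5 kcal/mol: this step lies inside that span. What to allow for on a next step of this class computed alike: 1.1 kcal/mol around the barrier at B3LYP-D3(BJ)/def2-SVP with the class's median added, as in eight of ten or more of these steps. This step's own sum, 10.2 kcal/mol, misses its barrier at B3LYP-D3(BJ)/def2-TZVP by 0.1 kcal/mol: within the allowance; with nothing added the two barriers lie 4.3 kcal/mol apart; this step is itself among the 52 steps counted.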